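Bonds to make and break in `COC(=O)[C@]1(OC(C)=O)C[C@@H:4]2[N:6]=[N:9][C@H:1]1[CH:2]=[N:8]2>>COC(=O)[C@]1(OC(C)=O)C[CH:4]=[N:8][CH:2]=[CH:1]1.[N:9]#[N:6]`: nothing to make between atoms not yet joined, two to break, C1-N9 and N6-C4. As drawn, from left to right, this step is a retro-Diels-Alder loss of dinitrogen from the bicyclic adduct of an azine and an alkene. The reactant is a bicycle with C1 and C4 as its bridgeheads, each carrying one hydrogen, and three bridges of two atoms each run between them; any two bridges close a six-membered ring. One bridge is the nitrogen pair, N9 on C1 and N6 on C4, joined by a double bond. Another is C2 and N8, with C2 on C1, N8 on C4, a double bond between them, and one hydrogen on C2. The remaining bridge is all carbon: a methylene on C4, and on C1 a quaternary carbon carrying a methyl ester group and an acetoxy group. N9-N6 rises to a triple bond and the nitrogen pair leaves as `N#N`. What remains is `COC(=O)[C@@]1(OC(C)=O)[CH:1]=[CH:2][N:8]=[CH:4]C1`, a single six-membered ring with N8 as its one ring nitrogen. In it C1-C2 rises to a double bond, C4-N8 rises to a double bond, and N8-C2 drops to a single bond. C1 and C4 are stereocentres in the reactant; in the product each is a ring carbon with one hydrogen and one double bond. The geometries come from B3LYP-D3(BJ)/def2-SVP; the barriers, electronic energies in the gas phase, count from the reactant at its lowest located minimum. This step's barrier reads 7.7 kcal/mol at B3LYP-D3(BJ)/def2-SVP and 11.0 kcal/mol at ωB97M-V/def2-TZVP, a move by +3.3 kcal/mol. Eight of ten of the 376 steps of its class computed alike show a move between +2.8 kcal/mol and +3.8 kcal/mol, with a median of +3.3 kcal/mol: this step lies inside that span. For a next step of this class computed alike, add the class's median to its barrier at B3LYP-D3(BJ)/def2-SVP and allow 0.5 kcal/mol either way for the barrier at ωB97M-V/def2-TZVP: eight of ten or more of the counted steps lay inside. On this step itself the barrier at B3LYP-D3(BJ)/def2-SVP lies 3.3 kcal/mol from the one at ωB97M-V/def2-TZVP; the median added brings it to 11.0 kcal/mol, 0.0 kcal/mol away: within the allowance. This step is itself among the 376 steps counted.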